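Which bonds go when this ring comes apart, and how high is the barrier?

Let us begin with the groups on the drawing: `CCOC(=O)[C:8]1=[CH:4][CH2:6][C:9](=O)[O:2][C@H:1]1C>>CCOC(=O)/[C:8]([CH:4]=[CH2:6])=[CH:1]/C.O=[C:9]=[O:2]`. The ring has six atoms. C8 carries the ester group and is double-bonded to C4. C1 carries a methyl group and is joined to C8 and to the ring oxygen O2. C6 is a methylene between C4 and the carbonyl carbon C9, and C9 is bonded to O2. Two bonds break, C6-C9 and C1-O2. C4-C8 drops to a single bond. C6-C4 rises to a double bond, C8-C1 rises to a double bond, and O2-C9 rises to a double bond.

The step drawn here, read from left to right, is a retro-hetero-Diels-Alder loss of carbon dioxide from a 3,6-dihydro-2-pyranone to a diene.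

Now, what could one guess from the structures alone? The forecaster reasoned that both ring bonds would break in one stage, with a single transition state and no intermediate. The forecaster expected C1-O2 to run ahead of C6-C9. It reasoned that stretching C1-O2 would put developing positive charge on an allylic carbon bearing a methyl group. It argued that the oxygen end would be relieved by the carbonyl turning toward a carboxylate-like fragment. C6-C9 would have no comparable help at its plain methylene end. The transition state should sit roughly midway along the path. The forecaster argued that two strong ring bonds would have to be partly broken before the new double bonds repaid them. It guessed the size of the barrier from that.

Now we can walk along the path from the reactant end. For everything that comes, energies are given in electronic energy at B3LYP-D3(BJ)/def2-SVP in the gas phase, unless something else is named, and a barrier is counted from the minimum at the reactant end of the path. Bond orders are Wiberg bond orders in the IAO basis.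

Look at C6-C9 and C1-O2 on the climb: at 1% of the stretch of the path in which the bonds change the electronic energy at B3LYP-D3(BJ)/def2-SVP in the gas phase is 12.4 kcal/mol above the minimum at the reactant end of the path, with C6-C9 at 1.53 Å (bond order 0.93), C1-O2 at 1.58 Å (0.84).

Where does the transition state lie? The transition state lies at 55% of the stretch of the path in which the bonds change. On its position, the blind forecast that the transition state would be central holds: the two breaking bonds have made 58% of their change in bond order at the transition state, on average: by that measure (under 40% early, over 60% late) it is central; where it lies on the way, in per cent of the stretch, is another measure.

How high is that transition state? Its climb comes out as a 48.6 kcal/mol barrier in electronic energy above the minimum at the reactant end of the path at ωB97M-V/def2-TZVP//B3LYP-D3(BJ)/def2-SVP in the gas phase. Beside that stands a 42.6 kcal/mol barrier in electronic energy above the minimum at the reactant end of the path at B3LYP-D3(BJ)/def2-SVP in the gas phase. The blind forecast of 41.0 kcal/mol for the barrier in electronic energy above the minimum at the reactant end of the path at B3LYP-D3(BJ)/def2-SVP in the gas phase was 1.6 kcal/mol too low, which counts as a hit.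

Do the two ring bonds change together or one after the other? The blind forecast that C1-O2 would change before C6-C9 along the path holds: along the path C6-C9 lags behind C1-O2. C1-O2 is half changed at 42% of the stretch of the path in which the bonds change, and C6-C9 is half changed at 59% of that stretch. As for the form of the whole path, the blind forecast that the path would run in one stage holds: along the path the bonds change in one stage.

On the descent, look again at C6-C9 and C1-O2: at 99% of the stretch of the path in which the bonds change the electronic energy at B3LYP-D3(BJ)/def2-SVP in the gas phase is 22.2 kcal/mol above the minimum at the reactant end of the path, with C6-C9 at 2.38 Å (bond order 0.08), C1-O2 at 2.46 Å (0.02). At 99% of that stretch the path is not yet at its end: the energy there lies 21.1 kcal/mol above the minimum at the product end of the path. The calculation finds a reaction energy of 1.1 kcal/mol in electronic energy between the minima at the two ends of the path at B3LYP-D3(BJ)/def2-SVP in the gas phase.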